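On the left of `O=[C:3]([CH:7]=[N+:1]=[N-:9])[CH2:8]c1ccncc1>>[N:9]#[N:1].O=[C:3]=[CH:7][CH2:8]c1ccncc1`, the diazo group sits on C7, with the positive formal charge on N1 and the negative one on N9; next to C7 stands the ketone carbon C3, and on the other side of C3 lies the methylene carbon C8, which bears a six-membered pyridine ring through the ring carbon opposite the ring nitrogen. As drawn, from left to right, this step is a Wolff rearrangement. The reactant is a single molecule, a diazo ketone in which C3 and C7 are joined by a single bond and N1 and N9 by a double bond. The product side holds two molecules. One is dinitrogen, made of N9 and N1 alone, with neither atom charged. The other is a ketene, whose C7 carries the methylene carbon C8 and its ring. The bond C7-N1 breaks, and C8-C3 breaks as well. C8-C7 forms as the new bond. C3-C7 rises to a double bond, and N1-N9 rises to a triple bond. C3, bonded to three atoms on the left, is bonded to two on the right: the oxygen and C7. Energies, geometries and harmonic frequencies alike come from B3LYP-D3(BJ)/def2-SVP, gas phase; in this class one molecule becomes two; both reaction energies are differences between the separate, relaxed molecules of the two sides, product side less reactant side. The electronic reaction energy of this step, -21.4 kcal/mol, becomes -24.3 kcal/mol with zero-point energy: the correction amounts to -2.9 kcal/mol. Every vibration keeps some energy even at absolute zero, its zero-point energy; two molecules made from one have fewer vibrations together than the one had. For the 8,144 computed steps of whatever class in which one molecule becomes two, the largest with 24 non-hydrogen atoms, around a median of -3.8 kcal/mol, four in five of the corrections lie from -5.0 kcal/mol to -2.4 kcal/mol; so a step of no known class is estimated by its electronic reaction energy less 3.8 kcal/mol, with 1.4 kcal/mol as the margin. Among 110 counted steps of this class the median correction is -2.9 kcal/mol; -3.0 kcal/mol to -2.7 kcal/mol holds four in five; the step told here stands inside that range. With the class known, take 2.9 kcal/mol off a further step's electronic reaction energy to get the one with zero-point energy, with a margin of 0.2 kcal/mol, as far as that range reaches from the median; such a margin covers the correction alone and says nothing of how accurate either reaction energy is. This step by the coarser rule: -25.2 kcal/mol, against -24.3 kcal/mol from the calculation, a gap of 0.9 kcal/mol, inside that rule's margin of 1.4 kcal/mol. The class's rule on this step: -21.4 kcal/mol less 2.9 kcal/mol gives -24.3 kcal/mol, which is the computed value to the tenth; the nearer estimate is the class's. B3LYP-D3(BJ)/def2-SVP puts this step's electronic reaction energy too high: on the same geometries ωB97M-V/def2-TZVP gives -32.8 kcal/mol.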